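In `CC(C)[C:7]#[N+:3][O-:4].C[C:9](Br)=[CH2:6]>>CC(C)[C:7]1=[N:3][O:4][CH2:6][C@@:9]1(C)Br`, two bonds have to be made, C7-C9 and O4-C6, while C7-N3 has to pass from a triple to a double bond and C9-C6 drops to a single bond. As drawn, from left to right, this step is a 1,3-dipolar cycloaddition of a nitrile oxide to an alkene.

The first partner, `CC(C)[C:7]#[N+:3][O-:4]`, supplies a chain of three heavy atoms, C7, N3 and O4. Its carbon end, C7, carries an isopropyl group and is joined to N3 by a triple bond. N3 bears a positive formal charge, and O4, bonded to N3 alone, bears a negative one. The second partner, `[CH2:6]=[C:9](C)Br`, is the alkene. Its double bond joins C9, which carries a bromine atom and a methyl group, to C6, a methylene end with two hydrogens. The two partners can be paired in two ways, and the drawing shows one of them: the carbon end C7 meets the bromine-bearing C9, and the oxygen end O4 meets the methylene end C6.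

What is new in `CC(C)[C:7]1=[N:3][O:4][CH2:6][C@@:9]1(C)Br` is a five-membered ring of C7, N3, O4, C6 and C9, in which the formal charges are gone. C7 now bears the isopropyl group, a double bond to N3 and a single bond to C9. O4 is bonded to C6 as well as to N3. C9 has become a stereocentre, drawn in one configuration, with bromine, methyl, C6 and C7 as its four substituents.

Counted from the separated molecules: electronic energies, gas phase, geometries from B3LYP-D3(BJ)/def2-SVP throughout. 20.2 kcal/mol at B3LYP/def2-SVP, 11.3 kcal/mol at B3LYP-D3(BJ)/def2-SVP: this step's barrier moves by -8.9 kcal/mol between the two. The class's own record, 1,453 steps computed alike: a median move of -7.7 kcal/mol, eight of ten from -9.1 kcal/mol to -6.3 kcal/mol: this step lies inside that span. What to allow for on a next step of this class computed alike: 1.4 kcal/mol around the barrier at B3LYP/def2-SVP with the class's median added, as in eight of ten or more of these steps. For this step too the sum came within the allowance: 12.5 kcal/mol, 1.2 kcal/mol from its barrier at B3LYP-D3(BJ)/def2-SVP.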